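`C=C/[CH:8]=[N+:3](/C)[O-:4].NC(=O)[CH:5]=[CH2:6]`

Let me start with the bonds. C8-C6 forms. O4-C5 forms. Those are the two new bonds, and nothing on my list breaks outright.

Now the molecules. One partner is `C=C/[CH:8]=[N+:3](/C)[O-:4]`. C8 is doubly bonded to N3, N3 carries the formal positive charge and a methyl group, and O4 carries the formal negative charge. A vinyl group hangs on C8. The other partner is `NC(=O)[CH:5]=[CH2:6]`. Here C5 and C6 share a double bond, C5 bears the amide group, and C6 is the methylene end.

I draw the product: `C=C[C@@H:8]1[N:3](C)[O:4][C@H:5](C(N)=O)[CH2:6]1`. I trace the ring atom by atom: C8, N3, O4, C5, C6, and back to C8. So the drawn ring has five members. The vinyl group is still on C8 and the amide group is still on C5. In the drawing C8-N3 drops to a single bond. Likewise C6-C5 drops to a single bond. The formal charges on N3 and O4 are gone.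

At the transition state the reacting atoms form a ring of five atoms, and its shape is exo, with the amide carbonyl group s-cis to the reacting C6-C5 double bond.

What is open? Where on the path does the transition state lie? How long are the two new bonds there, and what are their bond orders? How high is the barrier?

I need two conventions in place. On energies, barriers are counted from the complex of the two partners; unless something else is named they are given in electronic energy, in the gas phase, at B3LYP-D3(BJ)/def2-SVP. On bonding, by bond order is meant the Wiberg bond order in the IAO basis.

I walk the path from the reactant end. I fix my eye on the two gaps, from C8 to C6 and from O4 to C5. In the calculation, 4% into the stretch of the path in which the bonds change, the electronic energy at B3LYP-D3(BJ)/def2-SVP in the gas phase stands at 4.6 kcal/mol above the complex of the two partners; C8-C6 is 2.66 Å long (bond order 0.07), O4-C5 is 2.49 Å long (0.07).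

I note both contacts and move on. Next I want the top of the profile. The same two gaps are what to look at there, each with its bond order beside its length.

As for the location, the transition state lies at 49% of the stretch of the path in which the bonds change. At that place on the computed path, 49% into the stretch of the path in which the bonds change, the electronic energy at B3LYP-D3(BJ)/def2-SVP in the gas phase stands at 15.7 kcal/mol above the complex of the two partners; C8-C6 is 2.06 Å long (bond order 0.47), O4-C5 is 2.11 Å long (0.35).

How does this saddle point rate by the progress of the bond changes? By that measure, judged by how far the bond changes have come, the transition state is central.

When does each new bond pass the midpoint of its own change? For the carbon-carbon bond, C8-C6 reaches half of its change at 50% of the stretch of the path in which the bonds change. For the bond from oxygen, O4-C5 reaches half of its change at 60% of that stretch.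

Is there any stop along the way? On that count, the path has a single stage.

That leaves the height. The path's own result is a barrier in electronic energy above the complex of the two partners at B3LYP-D3(BJ)/def2-SVP in the gas phase that comes to 15.7 kcal/mol. Beside it, on the same geometries, stands a barrier in electronic energy above the complex of the two partners at ωB97M-V/def2-TZVP//B3LYP-D3(BJ)/def2-SVP in the gas phase that comes to 17.9 kcal/mol.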